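We begin with what sits where on the board. One partner is `C/[N+:10]([CH2-:3])=[CH:1]/[C:9](C)=[O:7]`, and the other is `Cl[C:8]#[CH:6]`. In the first, N10 stands between two carbons and carries a methyl group. C3 is a bare methylene end that holds two hydrogens and nothing else. C1 carries one hydrogen and an acetyl group, whose carbonyl carbon C9 is bonded directly to C1 and whose oxygen is O7. The formal charges are drawn as a plus on N10 and a minus on C3. In the second partner, the two carbons of the triple bond differ in one respect: C8 bears the chlorine and C6 bears a hydrogen.

Each end of the three-atom unit has to find a carbon of the alkyne, and we can pair them in two ways. One pairing is `C/[N+:10]([CH2-:3])=[CH:1]/[C:9](C)=[O:7].Cl[C:8]#[CH:6]>>C[N:10]1[CH2:3][C:8](Cl)=[CH:6][C@H:1]1[C:9](C)=[O:7]`. C1-C6 and C3-C8 form in it, and we call this the substituted carbon at unsubstituted carbon path. The other pairing is `C/[N+:10]([CH2-:3])=[CH:1]/[C:9](C)=[O:7].Cl[C:8]#[CH:6]>>C[N:10]1[CH2:3][CH:6]=[C:8](Cl)[C@@H:1]1[C:9](C)=[O:7]`. C1-C8 and C3-C6 form in it, and this is the substituted carbon at substituted carbon path. The two products are `CC(=O)[C@@H]1C=C(Cl)CN1C` and `CC(=O)[C@H]1C(Cl)=CCN1C`. Each has a five-membered ring, and the triple bond of the alkyne has become a double bond in each drawing, while the C1-N10 double bond has become a single bond. In the second product the acetyl-bearing and chlorine-bearing ring carbons are neighbours. In the first, the chlorine-bearing ring carbon is bonded to the ring methylene.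

What should the structures alone lead us to think? The forecaster reasoned that the acetyl group on C1 would pull the donating orbital of the three-atom unit toward C3. The forecaster reasoned that C3 would then be the better nucleophilic end. It thought that the accepting orbital of the alkyne would be concentrated on C8. It reasoned that C3 and C8 would be the electronically matched pair, with C1 going to C6. The forecaster argued that the rival pairing would force the acetyl group and the chlorine toward one another across the forming C1-C8 bond. The forecaster expected that the substituted carbon at unsubstituted carbon path would have the lower barrier.

The setting, unless another is named: electronic energy, ωB97M-V/def2-TZVP//B3LYP-D3(BJ)/def2-SVP, the gas phase, with a barrier measured from the separated molecules. The blind forecast that the substituted carbon at unsubstituted carbon path would have the lower barrier does not hold: the barrier in electronic energy above the separated molecules at ωB97M-V/def2-TZVP//B3LYP-D3(BJ)/def2-SVP in the gas phase on the substituted carbon at unsubstituted carbon path, 6.0 kcal/mol, and that on the substituted carbon at substituted carbon path, 5.7 kcal/mol, are about the same.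

Now we walk along each path to its saddle point and mark the two contacts there. For the pairing of C3 with C8, we write on the board that C3-C8 at the transition state of the substituted carbon at unsubstituted carbon path, 2.33 Å, is shorter than C1-C6, 2.59 Å. For the pairing of C3 with C6, the computed structure gives a matching entry: C3-C6 at the transition state of the substituted carbon at substituted carbon path, 2.42 Å, is shorter than C1-C8, 2.51 Å.

With both geometries drawn, we return to the two barriers. The barrier in electronic energy above the separated molecules at ωB97M-V/def2-TZVP//B3LYP-D3(BJ)/def2-SVP in the gas phase of the substituted carbon at substituted carbon path and that of the substituted carbon at unsubstituted carbon path lie 0.3 kcal/mol apart, which counts as about the same. The substituted carbon at substituted carbon path and the substituted carbon at unsubstituted carbon path lie too close to name a winner.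

What distinguishes the two transition states, then? We take the questions one at a time, beginning with the progress of the new bonds, and bond orders are Wiberg bond orders in the IAO basis, at B3LYP-D3(BJ)/def2-SVP. Counting over both forming bonds on each path, the mean share of their change in bond order that the two forming bonds have made at the transition state of the substituted carbon at unsubstituted carbon path, 21%, and that at the transition state of the substituted carbon at substituted carbon path, 21%, are about the same. As for the place of the saddle point along the path, the transition state is early in both paths. The evenness of the two forming bonds is the next question, and the synchronicity at the transition state of the substituted carbon at unsubstituted carbon path, 0.82, is smaller than that at the transition state of the substituted carbon at substituted carbon path, 0.91. Looking closely at one of the two saddle points, at the transition state of the substituted carbon at substituted carbon path, C3-C6 and C1-C8 are about equally far along.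

Now we turn to the two products as drawn: the reaction energy in electronic energy between the separate, relaxed molecules of the two sides at ωB97M-V/def2-TZVP//B3LYP-D3(BJ)/def2-SVP in the gas phase on the substituted carbon at substituted carbon path, -76.2 kcal/mol, is higher than that on the substituted carbon at unsubstituted carbon path, -78.7 kcal/mol. A further pair of barriers goes on the board, and the barrier in electronic energy above the separated molecules at B3LYP-D3(BJ)/def2-SVP in the gas phase on the substituted carbon at unsubstituted carbon path, 2.8 kcal/mol, and that on the substituted carbon at substituted carbon path, 2.0 kcal/mol, are about the same.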